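`FC(F)(F)c1ccc([N:8]=[N+:2]=[N-:6])cc1.FC(F)C[C:1]#[CH:9]`

I start with what is drawn. On the left stands an aryl azide. Its three nitrogens run in a chain: N8, N2, N6. N8 carries the benzene ring. That ring bears a trifluoromethyl group para to N8. N2 is the middle nitrogen, drawn with a formal plus charge. N6 is the terminal nitrogen, drawn with a formal minus charge, and it carries no other group.

The partner is a terminal alkyne. C9 is the alkyne end and carries one hydrogen. C1 is the inner alkyne carbon. C1 carries a methylene group, and that methylene carries a difluoromethyl group. The two fluorines on this side stand on the carbon two bonds away from C1.

I write the step down as drawn: `FC(F)(F)c1ccc([N:8]=[N+:2]=[N-:6])cc1.FC(F)C[C:1]#[CH:9]>>FC(F)C[c:1]1[n:6][n:2][n:8](-c2ccc(C(F)(F)F)cc2)[cH:9]1`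

As drawn, from left to right, this step is a 1,3-dipolar cycloaddition of an azide to an alkyne.

Now the product side. N8 keeps its benzene ring and has C9 as a new neighbour. N6 has C1 as a new neighbour. Two bonds form: N8-C9 and N6-C1. The product holds a ring of five atoms, three nitrogens and two carbons. C1 keeps its methylene group. C9 keeps its hydrogen. That settles the drawing, and I move on to the path.

I need two conventions for that. By bond order is meant the Wiberg bond order in the IAO basis. Unless something else is named, barriers are counted from the complex of the two partners and given in electronic energy, in the gas phase, at B3LYP-D3(BJ)/def2-SVP. The path has a single stage.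

Where does the transition state lie? 31% of the stretch of the path in which the bonds change lies before the transition state.

How high is it? The calculation finds a barrier that comes to 19.2 kcal/mol in electronic energy above the complex of the two partners at B3LYP-D3(BJ)/def2-SVP in the gas phase. Right beside it stands a barrier that comes to 23.7 kcal/mol in electronic energy above the complex of the two partners at ωB97M-V/def2-TZVP//B3LYP-D3(BJ)/def2-SVP in the gas phase.

Is this transition state early or late? Judged by how far the bond changes have come at the transition state, 22% on average (under 40% early, over 60% late), the transition state is early; the per cent of the stretch says where it lies on the way, which is another measure.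

I go on along the path and look at N8-C9 and N6-C1.

51% of the way along the stretch of the path in which the bonds change, the electronic energy at B3LYP-D3(BJ)/def2-SVP in the gas phase lies 13.0 kcal/mol above the complex of the two partners; N8-C9 measures 2.03 Å (bond order 0.52), N6-C1 measures 1.89 Å (0.61).

I check N8-C9 and N6-C1 once more.

97% of the way along that stretch, the energy lies at -45.3 kcal/mol; N8-C9 measures 1.50 Å (bond order 1.13), N6-C1 measures 1.39 Å (1.24). The point at 97% of that stretch is not the path's end: its energy stands 21.9 kcal/mol above the minimum at the product end of the path. The step as a whole comes with a -67.2 kcal/mol reaction energy in electronic energy between the minima at the two ends of the path at B3LYP-D3(BJ)/def2-SVP in the gas phase.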